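The bonds to make and to break can be seen in the drawn reaction: `C[N+:8](=[CH2:6])[CH2-:7].CC[C:5](C)=[CH2:2]>>CC[C@:5]1(C)[CH2:7][N:8](C)[CH2:6][CH2:2]1`. As drawn, from left to right, this step is a 1,3-dipolar cycloaddition of an azomethine ylide to an alkene. Two new bonds have to be made, C6-C2 and C7-C5, and each joins an end of the ylide to an end of the alkene. No bond breaks outright in the drawing; C6-N8 drops to a single bond, and C2-C5 drops to a single bond. On the left stand two molecules. The ylide `[CH2:6]=[N+:8]([CH2-:7])C` has three atoms in its reacting chain: C6, a methylene carbon double-bonded to N8; N8, which bears the formal positive charge and a methyl group; and C7, a methylene carbon with the formal negative charge. The alkene `[CH2:2]=[C:5](C)CC` has a plain methylene end at C2, and its other alkene carbon, C5, carries a methyl and an ethyl group. On the right stands one neutral molecule, the pyrrolidine `CC[C@@:5]1(C)[CH2:2][CH2:6][N:8](C)[CH2:7]1`, a saturated ring of five atoms made up of N8 and the four carbons C5, C7, C6 and C2. C5 is now a quaternary carbon and a stereocentre, drawn as a single configuration.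

In this class two molecules become one; both reaction energies are differences between the separate, relaxed molecules of the two sides, product side less reactant side; energies, geometries and harmonic frequencies alike come from B3LYP-D3(BJ)/def2-SVP, gas phase. The electronic reaction energy of this step, -67.2 kcal/mol, becomes -61.1 kcal/mol with zero-point energy: the correction amounts to +6.1 kcal/mol. Zero-point energy is what vibrations hold even at absolute zero; where two molecules join, part of their translation and rotation turns into new vibrations, which add to the product side's zero-point energy. Across all classes, over 22,029 computed steps in which two molecules become one (none larger than 28 non-hydrogen atoms), the corrections have their median at +4.5 kcal/mol; +3.4 kcal/mol to +5.6 kcal/mol holds four in five; for a similar step of a class not counted here: add 4.5 kcal/mol to its electronic reaction energy; margin 1.1 kcal/mol. That count is mostly of cycloadditions, though, and a whole class of any kind can lie outside its margin. Set apart as this class, 449 counted steps show a median correction of +5.2 kcal/mol, with +4.6 kcal/mol to +6.3 kcal/mol for four in five; this step's own correction lies inside that range. The reaction energy with zero-point energy of a further step of this class is estimated by its electronic reaction energy plus 5.2 kcal/mol, the margin being 1.1 kcal/mol, that range's farthest reach from its median; neither margin says how accurate a reaction energy is at this level: each measures the spread of the correction. On this step, by the count of molecules alone, -67.2 kcal/mol plus 4.5 kcal/mol gives -62.7 kcal/mol, 1.6 kcal/mol from the computed -61.1 kcal/mol: outside the count's margin of 1.1 kcal/mol. With the class's median instead, -67.2 kcal/mol plus 5.2 kcal/mol makes -62.0 kcal/mol, 0.9 kcal/mol away from the computed -61.1 kcal/mol, inside the class's margin of 1.1 kcal/mol; on this step the class's rule is the closer of the two.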